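In `Cc1ccc([C:2]2=[CH:7][O:3][C:1]2(C)C)cc1>>Cc1ccc([C:2]([CH:7]=[O:3])=[C:1](C)C)cc1`, O3-C1 breaks, and no pair of atoms that stands apart on the left is bonded on the right. O3-C7 rises to a double bond, C2-C1 rises to a double bond, and C7-C2 drops to a single bond. On the left, C1, C2, C7 and O3 make up a ring of four atoms; C1 carries two methyl groups, C2 carries the methylphenyl group, and C7 carries one hydrogen. On the right the chain is open: C2 bears the aldehyde group of C7 and O3, and C1 keeps its two methyl groups.

As drawn, from left to right, this step is a four-electron ring opening of a 2H-oxete.

What does it cost to pass from the ring to the open chain? The saddle point and the minima on both sides were optimised at B3LYP-D3(BJ)/def2-SVP, and every other level here is a single point on those geometries. Energies are given in electronic energy at B3LYP-D3(BJ)/def2-SVP in the gas phase, unless something else is named, and a barrier is counted from the reactant at its lowest located minimum. For this ring opening the calculation gives a 24.7 kcal/mol barrier in electronic energy above the reactant at its lowest located minimum at B3LYP-D3(BJ)/def2-SVP in the gas phase.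

What barrier comes out when the basis set changes and the functional stays? That single point yields a 24.1 kcal/mol barrier in electronic energy above the reactant at its lowest located minimum at B3LYP-D3(BJ)/6-31G(d)//B3LYP-D3(BJ)/def2-SVP in the gas phase.

And when the functional changes and the basis set stays? This single point comes to a 28.5 kcal/mol barrier in electronic energy above the reactant at its lowest located minimum at PBE0-D3(BJ)/def2-SVP//B3LYP-D3(BJ)/def2-SVP in the gas phase.

What of the far end of the path, the open chain set against the ring? The optimised structures give a -19.3 kcal/mol reaction energy in electronic energy between the reactant and the product, each at its lowest located minimum at B3LYP-D3(BJ)/def2-SVP in the gas phase. The single point with the other basis set stands at a -19.7 kcal/mol reaction energy in electronic energy between the reactant and the product, each at its lowest located minimum at B3LYP-D3(BJ)/6-31G(d)//B3LYP-D3(BJ)/def2-SVP in the gas phase. The single point with the other functional stands at a -15.1 kcal/mol reaction energy in electronic energy between the reactant and the product, each at its lowest located minimum at PBE0-D3(BJ)/def2-SVP//B3LYP-D3(BJ)/def2-SVP in the gas phase.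

How far does each single point lie from the geometry's own level on the barrier? For the other basis set, set against B3LYP-D3(BJ)/def2-SVP, B3LYP-D3(BJ)/6-31G(d)//B3LYP-D3(BJ)/def2-SVP moves the barrier, counted from the reactant at its lowest located minimum, by 0.6 kcal/mol, which counts as about the same, both in electronic energy in the gas phase. For the other functional, set against B3LYP-D3(BJ)/def2-SVP, PBE0-D3(BJ)/def2-SVP//B3LYP-D3(BJ)/def2-SVP raises the barrier, counted from the reactant at its lowest located minimum, by 3.8 kcal/mol, both in electronic energy in the gas phase.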